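I start with what is on the page. The alkyne `Fc1c(F)c(F)c([C:1]#[CH:5])c(F)c1F` has a terminal carbon, C5, that carries one hydrogen, and an inner carbon, C1, that carries a benzene ring with five fluorine atoms on it. The borane `C[BH:2]C` has a boron, B2, that carries two methyl groups and the hydrogen H2. The step as drawn is `Fc1c(F)c(F)c([C:1]#[CH:5])c(F)c1F.C[BH:2]C>>C[B:2](C)/[CH:5]=[CH:1]/c1c(F)c(F)c(F)c(F)c1F`. As drawn, from left to right, this step is a hydroboration of an alkyne by a free monomeric borane, boron and hydrogen adding to one side over four centres.

Reading the drawing, C5-B2 forms, so boron ends up on the terminal carbon. C1-H2 forms, so H2 ends up on the carbon that holds the ring. B2-H2 breaks. The triple bond between C1 and C5 is a double bond in the drawn product, and the two methyl groups stay on boron. The ring and its fluorine atoms take no part in the bond changes as drawn.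

The drawing leaves the path itself open, and for that I turn to the calculation. Here the level is B3LYP-D3(BJ)/def2-SVP in the gas phase, energies are told in electronic energy and a barrier is measured from the complex of the two partners, save where something else is named. By bond order is meant the Wiberg bond order in the IAO basis, by charge the IAO charge.

Look at B2, C5 and H2, together with C1, the atom that has to take up H2. On the computed path, the point at 2% of the stretch of the path in which the bonds change has an electronic energy at B3LYP-D3(BJ)/def2-SVP in the gas phase of 3.6 kcal/mol above the complex of the two partners, with 2.30 Å for C5-B2 (bond order 0.17), 2.47 Å for C1-H2 (0.00), 1.22 Å for B2-H2 (0.95).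

Where on the path does the transition state lie? The transition state is reached at 35% of the stretch of the path in which the bonds change. Is that early or late for the bonds themselves? Early or late is judged here by the bond orders: on average the three forming and breaking bonds have come 30% of their way at the transition state (early under 40%, late over 60%), which makes it early; the place on the way, in per cent of the stretch, is a second measure. How high does the path stand there? The calculation gives a barrier of 8.4 kcal/mol at B3LYP-D3(BJ)/def2-SVP in the gas phase, in electronic energy, above the complex of the two partners. Beside it stands a barrier of 9.2 kcal/mol at ωB97M-V/def2-TZVP//B3LYP-D3(BJ)/def2-SVP in the gas phase, in electronic energy, above the complex of the two partners.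

Two new bonds are being made here, at C5 and at C1. Do they change together, or one after the other? Along the path C1-H2 lags behind C5-B2. How far apart are they? C5-B2 has made half of its change by 32% of the stretch of the path in which the bonds change, and C1-H2 has made half of its change by 49% of that stretch. Which of them has come further at the transition state? C5-B2 is further along than C1-H2 at the transition state. Along the path the bonds change in one stage.

Now follow H2, the hydrogen that has to leave B2 for C1, and look at C5-B2 beside it. Beyond the transition state, the point at 74% of the stretch of the path in which the bonds change has an electronic energy at B3LYP-D3(BJ)/def2-SVP in the gas phase of 18.3 kcal/mol below the complex of the two partners, with 1.58 Å for C5-B2 (bond order 0.93), 1.13 Å for C1-H2 (0.80), 1.79 Å for B2-H2 (0.10). The path goes on beyond the point at 74% of that stretch: the energy there is still 33.5 kcal/mol above the minimum at the product end of the path. The step has a reaction energy of -51.8 kcal/mol at B3LYP-D3(BJ)/def2-SVP in the gas phase, in electronic energy, between the minima at the two ends of the path.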